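The bonds to be made and broken stand in `CC(=O)c1ccc(/[CH:1]=[CH:3]/[CH2:6][B:2](Cl)Cl)cc1>>CC(=O)c1ccc([C@H:1]([CH:3]=[CH2:6])[B:2](Cl)Cl)cc1`: B2-C1 forms and B2-C6 breaks. In the reactant, boron B2 carries two chlorine atoms and one carbon substituent, the methylene carbon C6. C6 is bonded to C3, and C3 is joined by a double bond to C1, which gives a chain of three carbon atoms running from boron to an aromatic ring. The double bond between C3 and C1 is drawn with the (E) configuration. C3 and C1 each carry one hydrogen atom, and C6 carries two. C1 is the end of the chain that is bonded directly to the ring. The ring is a six-membered benzene ring with two substituents para to each other: the labelled chain at one position and, at the opposite position, an acetyl group, a ketone carbonyl bearing a methyl group. Along the chain, C6-C3 rises to a double bond. C3-C1 drops to a single bond. In the product, C1 bears boron, hydrogen, the aromatic ring and C3, and it is drawn as a stereocentre of one defined configuration, while C6 is now the methylene end of a vinyl group on C1.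

For this reaction's class there is a card (a summary in numbers, counted over reactions of one class), made from 32 reactions that we computed ourselves; as drawn, each is a 1,3-borotropic shift of an allylboron compound; all of them start from an allyldichloroborane with an (E) group on the far end carbon of the allyl part. Energies are electronic energies at ωB97M-V/def2-TZVP//B3LYP-D3(BJ)/def2-SVP in the gas phase; a barrier counts from the minimum at the reactant end of the path. Eight of ten barriers of the card lie between 21.0 kcal/mol and 25.6 kcal/mol; the median is 22.5 kcal/mol. On its own members, one left out at a time, the card's estimate errs by 1.3 kcal/mol on the mean and stays within two kcal/mol for 84% of them. The estimate for this reaction is 22.5 kcal/mol: the median of the members beside it. The barrier that the calculation finds for this reaction is 22.4 kcal/mol. Against the card's middle eight tenths this barrier lies inside the span. The estimate came out 0.1 kcal/mol too high, a miss smaller than the card's mean error of 1.3 kcal/mol. At the saddle point, eight of ten of the card's reactions show B2-C1 at 1.73 Å to 1.77 Å; estimate 1.75 Å, calculation 1.76 Å; eight of ten of the card's reactions show B2-C6 at 1.85 Å to 1.92 Å; estimate 1.89 Å, calculation 1.90 Å.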